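`Fc1c(F)c(F)c(-c2ccc[c:2]([N:7]=[N+:3]=[N-:6])[n:1]2)c(F)c1F`

Question: in the step below, which bonds change between which labelled atoms, and what stands at those atoms as drawn?

An azide group sits on C2, and the ring nitrogen N1 stands next to it, in the step `Fc1c(F)c(F)c(-c2ccc[c:2]([N:7]=[N+:3]=[N-:6])[n:1]2)c(F)c1F>>Fc1c(F)c(F)c(-c2ccc[c:2]3[n:7][n:3][n:6][n:1]23)c(F)c1F`. The step drawn here, read from left to right, is an azide-tetrazole ring closure.

The reactant is a pyridine with two substituents, one on each carbon bonded to N1: the azide group on C2, and on the other carbon a phenyl ring that bears five fluorine atoms. In the azide chain, N7 is the nitrogen bonded to C2, N3 is the central nitrogen with a formal positive charge, and N6 is the terminal nitrogen with a formal negative charge. One bond forms: N1-N6 closes between the ring nitrogen and the terminal nitrogen of the chain. C2-N7, drawn single in the reactant, gains double-bond character. N3-N6 and N3-N7 are drawn double in the reactant and stand as ring bonds in the product. The product is a fused bicycle with no formal charges as drawn. Its five-membered ring consists of C2, N7, N3, N6 and N1, four nitrogens and one carbon, and it is fused to the six-membered ring at C2 and N1. In this product N1 has three ring neighbours: C2, N6 and the carbon that bears the fluorinated phenyl ring.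

Every barrier is taken from the reactant at its lowest located minimum; the barriers told here are electronic energies, all at B3LYP-D3(BJ)/def2-SVP; no structure was relaxed in a solvent model: each such model acts on the gas-phase geometries as they are. This step's barrier stands at 20.9 kcal/mol in the gas phase and at 20.2 kcal/mol in a conductor-like polarizable continuum model of toluene: the change of medium shifts the barrier by -0.7 kcal/mol. Taking the 414 counted steps of the class together, the median of the shifts is -0.6 kcal/mol, and -0.9 kcal/mol to -0.2 kcal/mol is the span of eight in ten; this step, itself counted, lies within that span. With a further step of the class in view, take 0.6 kcal/mol off the value in the gas phase, and the result estimates that step's barrier in the conductor-like model of toluene; that estimate has a margin of 0.4 kcal/mol, the span's greatest distance from the median; the margin tells how well the one medium's barrier can stand in for the other's, nothing on the continuum model's accuracy; with 0.4 kcal/mol of margin on 0.6 kcal/mol, eight cases of ten share the sign of the shift, while its size runs from -0.9 kcal/mol to -0.2 kcal/mol. For the step at hand, 20.9 kcal/mol less 0.6 kcal/mol gives 20.3 kcal/mol; the barrier computed in the conductor-like model of toluene is 20.2 kcal/mol, a distance of 0.1 kcal/mol, inside the margin; the barrier in the gas phase, left as it is, lies 0.7 kcal/mol from the value computed in the conductor-like model of toluene.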